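`O=[S:7]1(=O)[CH2:5][CH:9]=[C:1](c2ncco2)[C@H:2]1c1ccccc1>>O=[S:7]=O.c1ccc(/[CH:2]=[C:1](\c2ncco2)[CH:9]=[CH2:5])cc1`

`CC[C:1]1=[CH:9][CH2:5][S:7](=O)(=O)[C@H:2]1c1ccccc1>>CC/[C:1]([CH:9]=[CH2:5])=[CH:2]\c1ccccc1.O=[S:7]=O`

Read from left to right, both reactions drawn here are of one class: each is a cheletropic loss of sulfur dioxide from a 3-sulfolene to a diene.

The single change in constitution between the two structures is the group on C1: the oxazol-2-yl member carries an oxazole ring there, bound through the carbon that stands between its oxygen and its nitrogen, and the ethyl member carries a two-carbon chain. Everything else in the two reactants is drawn alike, except that the spatial arrangement at C2 is mirrored, which does not affect the barriers. Each reactant is a five-membered ring of S7, C5, C9, C1 and C2. S7 is a sulfone sulfur with two oxygens, C5 is a methylene carbon, C9 and C1 share the ring's double bond, and C2 is a stereocentre bearing a phenyl group and one hydrogen. In both reactions two bonds break, C5-S7 and C2-S7, and no bond forms between atoms that were apart. In the carbon chain that remains, C5-C9 rises to a double bond, C1-C2 rises to a double bond, and C9-C1 drops to a single bond. The changed group sits on C1, an atom that holds no bond to S7 and stands next to C2, one end of a breaking bond. The products of each reaction are sulfur dioxide, which contains S7 and its two oxygens, and an open-chain diene with its double bonds at C5-C9 and C1-C2, the phenyl group on C2 and the member's own group on C1.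

No lower barrier is named where the two lie within 1.0 kcal/mol; the barriers are given at B3LYP-D3(BJ)/def2-SVP, in the gas phase, all of them; one set of geometries, from B3LYP-D3(BJ)/def2-SVP, serves both kinds of energy, and the harmonic frequencies come from there too; the two barriers have the same kind of zero: the reactant at its lowest located minimum; a zero-point-corrected energy holds the electronic energy and the zero-point energy of the harmonic vibrations.

The oxazol-2-yl member comes to a barrier of 18.3 kcal/mol in electronic energy, the ethyl member to one of 19.3 kcal/mol; at 1.0 kcal/mol apart the two are too close to call.

For the oxazol-2-yl member the barrier in the zero-point-corrected energy is 16.3 kcal/mol, for the ethyl member it is 17.4 kcal/mol, a gap of 1.1 kcal/mol with the oxazol-2-yl member as the lower.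

The barriers move by -2.0 kcal/mol for the oxazol-2-yl member and by -1.9 kcal/mol for the ethyl member between electronic energy and the zero-point-corrected energy; with its sign, as the ethyl member's barrier less the oxazol-2-yl member's, the gap reads +1.0 kcal/mol and then +1.1 kcal/mol: a move of 0.1 kcal/mol.

Across 397 counted pairs of 293 reactions in this class, a gap moves by 0.2 kcal/mol in the median where a barrier moves by 1.9 kcal/mol (sizes alone), and by 0.3 kcal/mol or less in eight pairs of ten; 225 of the pairs have a gap that is called in electronic energy: in the zero-point-corrected energy the order is kept in 211 of these, turned round in none and too close to call in 14; this pair is one of those counted.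

If a further pair of this class is in question, the gap in the zero-point-corrected energy is usually found within 0.3 kcal/mol of the gap in electronic energy; a single barrier is another matter: its median move, 1.9 kcal/mol, is at least twice the gap's, 0.2 kcal/mol; what is counted is what the change of the kind of energy does to a pair's gap, not the error of the harmonic treatment.

With 0.1 kcal/mol, the move of this pair's gap lies within the allowance of 0.3 kcal/mol; in electronic energy the two are too close to call; in the zero-point-corrected energy the oxazol-2-yl member has the lower barrier.

How often such an estimate holds was counted on some computed cases of the class; for further cases it may hold less often.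

On the same geometries the more reliable ωB97M-V/def2-TZVP gives electronic barriers of 32.2 kcal/mol for the oxazol-2-yl member and 32.8 kcal/mol for the ethyl member.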